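The forecaster saw the reaction as drawn, `Br[c:3]1[cH:1][cH:6]o[cH:7]1.O=C/[CH:2]=[CH:5]/c1ccco1>>O=C[C@H:2]1[C@H:7]2O[C@H:6]([CH:1]=[C:3]2Br)[C@@H:5]1c1ccco1`, along with the bonds that change, the level and the medium. Every number of the calculation stayed hidden from it. As drawn, from left to right, this step is a Diels-Alder reaction. Partner A is `Br[c:3]1[cH:1][cH:6]o[cH:7]1`, which bears C1, C3, C6 and C7, and partner B is `O=C/[CH:2]=[CH:5]/c1ccco1`, which bears C2 and C5. In partner A the bromine sits on C3, and the ring oxygen joins C6 to C7. In partner B, C2 carries the formyl group and C5 carries the furyl group. Two bonds form, C6-C5 and C7-C2, and a six-membered carbon ring closes with the oxygen as a bridge across it. C1-C3 rises to a double bond, and C6-C1, C3-C7 and C5-C2 each drop to a single bond.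

The forecaster reasoned that the formyl group would make C5 the electrophilic end of the alkene. It thought that the furyl group on C5 would spread that character out and stand in the way of the forming C6-C5 bond. It expected C7-C2 to be the shorter of the two at the transition state and C6-C5 the longer. The forecaster reasoned that the barrier would suffer because the furan ring would have to give up its aromatic stabilisation. It also thought that the bromine would do little to help the ring react and that the furyl group would damp the alkene's activation. The loss of that stabilisation should push the transition state toward the middle of the path. The forecaster concluded that the transition state would be central, with both forming bonds still long.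

Now the calculation. The path has a single stage. How high is the climb? To put energies on this, unless something else is named, an energy here is an electronic energy at B3LYP-D3(BJ)/def2-SVP in the gas phase and a barrier is counted from the separated molecules. Four readings of the same saddle point come in turn. The calculation gives a 13.9 kcal/mol barrier at PBE0-D3(BJ)/def2-SVP//B3LYP-D3(BJ)/def2-SVP in the gas phase, in electronic energy, above the separated molecules. Next comes a 19.7 kcal/mol barrier at ωB97M-V/def2-TZVP//B3LYP-D3(BJ)/def2-SVP in the gas phase, in electronic energy, above the separated molecules. Then there is an 18.6 kcal/mol barrier at ωB97X-D/def2-SVP//B3LYP-D3(BJ)/def2-SVP in the gas phase, in electronic energy, above the separated molecules. The fourth reading is an 18.3 kcal/mol barrier at B3LYP-D3(BJ)/def2-SVP in the gas phase, in electronic energy, above the separated molecules. The blind forecast of 18.0 kcal/mol for the barrier in electronic energy above the separated molecules at B3LYP-D3(BJ)/def2-SVP in the gas phase came out 0.3 kcal/mol too low, which counts as a hit.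

Over the whole step the computed balance is a reaction energy of -3.6 kcal/mol at B3LYP-D3(BJ)/def2-SVP in the gas phase, in electronic energy, between the separate, relaxed molecules of the two sides. What does it cost to bend each molecule into its saddle-point shape? The electronic distortion energy of partner A at B3LYP-D3(BJ)/def2-SVP in the gas phase, 25.2 kcal/mol, is larger than that of partner B, 16.3 kcal/mol. Against that stands an electronic interaction energy of -23.1 kcal/mol between the two distorted partners at the transition state at B3LYP-D3(BJ)/def2-SVP in the gas phase. Turning to the orbitals, the gap from the HOMO of partner A to the LUMO of partner B at B3LYP-D3(BJ)/def2-SVP, 4.2 eV, is smaller than the gap from the HOMO of partner B to the LUMO of partner A at B3LYP-D3(BJ)/def2-SVP, 6.2 eV. The charges are IAO charges and the bond orders are of Wiberg's kind, in the IAO basis. Charge moves between the molecules on the way up: partner A has given up 0.15 e of charge at the transition state, and partner B has taken up 0.15 e of charge at the transition state.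

Now the geometry of the saddle point. The optimised structure has C6-C5 measuring 2.06 Å at the transition state. The forecast of 2.38 Å for C6-C5 came out 0.32 Å too long. The other new bond appears with C7-C2 measuring 2.11 Å. The forecast of 2.18 Å for C7-C2 came out 0.07 Å too long, which counts as a hit. For scale, the path ends with C6-C5 measuring 1.58 Å at the product end of the path and C7-C2 measuring 1.58 Å.

How far have the bonds come? The saddle point carries a bond order of 0.47 for C6-C5 at the transition state and a bond order of 0.43 for C7-C2. Around the old furan ring the computed structure has a bond order of 1.57 for C1-C3, a bond order of 1.23 for C6-C1 and a bond order of 1.22 for C3-C7. The alkene bond shows a bond order of 1.28 for C5-C2. C6-C5 has made 51% of its change in bond order, and C7-C2 has made 47% of its change in bond order. The calculation also assigns a synchronicity of 0.95 at the transition state. The two forming bonds have made 49% of their change in bond order on average at the transition state. The blind forecast that the transition state would be central holds: the transition state is central.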